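The cyclopropyl member: `C[N+:8](C)([O-:1])[CH2:7]/[CH:3]=[CH:2]/C1CC1>>C[N:8](C)[O:1][C@@H:2](C1CC1)[CH:3]=[CH2:7]`. The 4-fluorophenyl member: `C[N+:8](C)([O-:1])[CH2:7]/[CH:3]=[CH:2]/c1ccc(F)cc1>>C[N:8](C)[O:1][C@H:2](c1ccc(F)cc1)[CH:3]=[CH2:7]`. Taken from left to right as drawn, each of the two reactions is a [2,3]-Meisenheimer rearrangement of an allylic amine oxide.

Same in both members, left-hand side: an amine oxide, with formally positive N8 bonded to two methyl groups, to formally negative O1 and to C7, the methylene end of an allyl chain. C7 is bonded to C3, and the double bond lies between C3 and C2. Same in both, right-hand side: a neutral molecule with an oxygen chain running from N8 through O1 to C2, and with C7 as a terminal methylene on C3. New on the right: C2-O1 forms. Gone from the left: C7-N8 breaks. C2-C3 drops to a single bond, and C3-C7 rises to a double bond. The one thing that differs between the two reactions is the group on C2. In the cyclopropyl member it is a three-membered carbon ring; in the 4-fluorophenyl member it is a benzene ring with the fluorine para to the ring carbon bonded to C2. On the left-hand side this group sits on a carbon of the double bond; on the right-hand side it sits on the carbon that carries O1. On both sides it stands directly on C2, an atom whose bonds change.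

For both members the reaction energy is taken between the reactant and the product, each at its lowest located minimum, right-hand side less left-hand side; reaction energies are ranked with their signs, the more negative being the lower, and not ranked at 1.0 kcal/mol or less apart; reactants and products keep the structures optimised at B3LYP-D3(BJ)/def2-SVP, at whichever level their energy is computed; gas phase and electronic energy are common to the four reaction energies. The cyclopropyl member has a reaction energy of -15.5 kcal/mol at B3LYP/def2-SVP, the 4-fluorophenyl member one of -13.5 kcal/mol; the difference comes to 2.0 kcal/mol, and the lower value belongs to the cyclopropyl member. At B3LYP-D3(BJ)/def2-SVP the cyclopropyl member shows a reaction energy of -14.2 kcal/mol, the 4-fluorophenyl member one of -12.4 kcal/mol; the two differ by 1.8 kcal/mol, with the cyclopropyl member the lower. Run the 4-fluorophenyl member's reaction forwards and the cyclopropyl member's backwards, on paper: the energy of that exchange is the 4-fluorophenyl member's reaction energy less the cyclopropyl member's. Putting B3LYP-D3(BJ)/def2-SVP in place of B3LYP/def2-SVP shifts the cyclopropyl member's reaction energy by +1.3 kcal/mol and the 4-fluorophenyl member's by +1.1 kcal/mol; that takes the difference from +2.0 kcal/mol to +1.8 kcal/mol: a change of 0.2 kcal/mol. The count for this class covers 128 pairs built from 81 reactions: 0.6 kcal/mol is the median size of a difference's change, 2.2 kcal/mol that of a reaction energy's shift; in eight pairs out of ten the change is 1.2 kcal/mol or less; a lower member is named at B3LYP/def2-SVP in 86 pairs; at B3LYP-D3(BJ)/def2-SVP that member stays lower in 72, gives way in none, and the call is too close in 14; this pair was itself counted for the class. Looking ahead to the next pair of this class, the difference at B3LYP/def2-SVP is kept as the estimate at B3LYP-D3(BJ)/def2-SVP, with 1.2 kcal/mol either way covering eight cases out of ten; in 72 of the 86 ranked pairs the lower member stays the same; single reaction energies are shifted at least twice as much, 2.2 kcal/mol against 0.6 kcal/mol in the median; the accuracy of either level is not what these counts test. Held against that rule, this pair's difference changes by 0.2 kcal/mol, within the rule's 1.2 kcal/mol; the ranking is the same both times: the cyclopropyl member lies lower at B3LYP/def2-SVP and at B3LYP-D3(BJ)/def2-SVP.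

How often such an estimate holds was counted on some computed cases of the class; for further cases it may hold less often.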